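`[H]/N=[CH:7]\[C:1](=C)/[C:5](C)=[N:8]/O`

A: The ring to watch holds four atoms at the saddle point: C1, C5, N8 and C7. The step is `[H]/N=[CH:7]\[C:1](=C)/[C:5](C)=[N:8]/O>>[H]/N=[CH:7]\[N:8](O)[C:5](C)=[C:1]=C`.

B: What can we read off the reactant?

A: C7 is joined to C1 and carries a doubly bonded nitrogen with one hydrogen on it. C1 also bears a methylene end. C5 carries a methyl group and is double-bonded to N8, and N8 bears the hydroxyl group.

B: And on the product side?

A: C7 sits on N8. C7-N8 is the new bond, and C1-C7 breaks. C5-N8 drops to a single bond, and C5-C1 rises to a double bond.

B: So C7 passes from C1 to N8, and C1 ends with two double bonds, one to C5 and one to its methylene end. Where do the structures come from?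

A: The saddle point and the minima on both sides were optimised at B3LYP-D3(BJ)/def2-SVP. Every other level here is a single point on those geometries.

B: Then two things are open. How high is the barrier at each level, and what lies between the two ends of the path?

A: One convention for what comes next: energies are given in electronic energy at B3LYP-D3(BJ)/def2-SVP in the gas phase, unless something else is named, and a barrier is counted from the minimum at the reactant end of the path. The calculation gives the step a 73.3 kcal/mol barrier in electronic energy above the minimum at the reactant end of the path at B3LYP-D3(BJ)/def2-SVP in the gas phase.

B: And B3LYP/def2-SVP, as a single point?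

A: The step then carries a 72.5 kcal/mol barrier in electronic energy above the minimum at the reactant end of the path at B3LYP/def2-SVP//B3LYP-D3(BJ)/def2-SVP in the gas phase.

B: What about M06-2X/def2-TZVP?

A: Here the step shows a 77.5 kcal/mol barrier in electronic energy above the minimum at the reactant end of the path at M06-2X/def2-TZVP//B3LYP-D3(BJ)/def2-SVP in the gas phase.

B: Now the two ends of the path, in the same sequence.

A: The geometry's own optimisation yields a reaction energy of 24.9 kcal/mol in electronic energy between the minima at the two ends of the path at B3LYP-D3(BJ)/def2-SVP in the gas phase. Next comes a reaction energy of 24.6 kcal/mol in electronic energy between the minima at the two ends of the path at B3LYP/def2-SVP//B3LYP-D3(BJ)/def2-SVP in the gas phase. The remaining single point yields a reaction energy of 25.4 kcal/mol in electronic energy between the minima at the two ends of the path at M06-2X/def2-TZVP//B3LYP-D3(BJ)/def2-SVP in the gas phase.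

B: Back to the barrier, then, and the shifts against the geometry's own level. What does the dispersion term do?

A: At B3LYP-D3(BJ)/def2-SVP, in electronic energy, the D3(BJ) dispersion term moves the barrier, counted from the minimum at the reactant end of the path, by 0.8 kcal/mol, which counts as about the same.

B: And the other single point?

A: In electronic energy in the gas phase, the change from B3LYP-D3(BJ)/def2-SVP to M06-2X/def2-TZVP//B3LYP-D3(BJ)/def2-SVP raises the barrier, counted from the minimum at the reactant end of the path, by 4.2 kcal/mol.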